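`FC(F)(F)[C:4](C(F)(F)F)=[O+:9][O-:8].CC(C)[OH:3]`

Which bonds have to be made and which broken among C4, O3, O8 and H3 in `FC(F)(F)[C:4](C(F)(F)F)=[O+:9][O-:8].CC(C)[OH:3]>>CC(C)[O:3][C:4](C(F)(F)F)(C(F)(F)F)[O:9][OH:8]`?

The step drawn here, read from left to right, is an addition of the O-H bond of a single water or alcohol molecule across a carbonyl oxide, computed in the gas phase. Good question to start from, and the labels answer it directly: two bonds form, C4-O3 and O8-H3, and one breaks, O3-H3. Let us take the molecules one at a time, starting on the left.

The carbonyl oxide is `[O-:8][O+:9]=[C:4](C(F)(F)F)C(F)(F)F`. Its inner oxygen, O9, carries a formal positive charge and is joined to C4 by a double bond. Its end oxygen, O8, carries a formal negative charge and has O9 as its one neighbour. C4 bears two trifluoromethyl groups. The second molecule on the left is the alcohol `CC(C)[OH:3]`, isopropyl alcohol, in which O3 holds H3 and the isopropyl group.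

The right side has one molecule, `CC(C)[O:3][C:4]([O:9][OH:8])(C(F)(F)F)C(F)(F)F`, and it contains every atom of the two on the left. Look at C4 here: it has four neighbours, namely O3, O9 and the carbons of the two trifluoromethyl groups. C4-O9 drops to a single bond. O3 has lost H3 and now links the isopropyl group to C4, an ether oxygen. H3 passes from O3 to O8, and the chain from C4 through O9 and O8 to H3 is a hydroperoxy group on C4. O9 and O8 carry formal charges on the left side alone.

The comparison is of electronic energies in the gas phase; the geometries come from B3LYP-D3(BJ)/def2-SVP and stay the same at both levels; by reaction energy is meant the difference between the separate, relaxed molecules of the two sides. For this step the calculation gives a reaction energy of -54.7 kcal/mol at B3LYP/def2-SVP and of -60.8 kcal/mol at B3LYP-D3(BJ)/def2-SVP; that is a shift of -6.1 kcal/mol. Over 124 counted steps of this class, the median shift is -4.9 kcal/mol and eight of ten fall between -6.9 kcal/mol and -2.9 kcal/mol; this step, one of those counted, lies inside that span. Given a further step of the class, the reaction energy at B3LYP-D3(BJ)/def2-SVP is estimated as the one at B3LYP/def2-SVP less 4.9 kcal/mol, with a margin of 2.0 kcal/mol, that span's farthest reach from its median; what the margin covers is the shift's spread among the counted steps, not the error of either level. Applied to this step, the rule turns -54.7 kcal/mol into -59.6 kcal/mol (less 4.9 kcal/mol); at B3LYP-D3(BJ)/def2-SVP the calculation gives -60.8 kcal/mol; the two values lie 1.2 kcal/mol apart, inside the margin; the rule aside, 6.1 kcal/mol separates the value at B3LYP/def2-SVP from the value at B3LYP-D3(BJ)/def2-SVP.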